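`COC(=O)[CH-:5][S@@+:1](C)[CH2:8][C:4](OC)=[CH2:6]`

C6-C5 forms and C8-S1 breaks in this reaction: `COC(=O)[CH-:5][S@@+:1](C)[CH2:8][C:4](OC)=[CH2:6]>>COC(=O)[C@@H:5]([CH2:6][C:4](OC)=[CH2:8])[S:1]C`. As drawn, from left to right, this step is a [2,3]-sigmatropic rearrangement of an allylic sulfonium or ammonium ylide. The reactant is an open chain with a formal plus charge on S1 and a formal minus charge on C5, and these two charged atoms are bonded to each other. S1 carries three carbon groups: a methyl group, C5 and C8. It is drawn with a defined configuration, its fourth position being its lone pair. C5 bears one hydrogen and the methyl ester group, whose carbonyl carbon is bonded directly to it. C8 is a methylene group that links S1 to C4. C4 bears a methoxy group and is double-bonded to C6, a methylene end with two hydrogens and nothing else on it. As drawn, the chain runs from C5 through S1, C8 and C4 to C6, and its two ends, C5 and C6, are the atoms that have to join. Along that chain C6-C5 is the new bond, C8-S1 is lost, C6-C4 drops to a single bond and C4-C8 rises to a double bond. The methoxy group stays on C4, the ester group on C5 and the methyl group on S1. In the product the formal charges are gone: S1 is a neutral sulfide sulfur bearing its methyl group and C5, and C5 is a stereocentre, drawn with a defined configuration, bearing hydrogen, the ester group, S1 and C6. Gas phase, electronic energies, barriers from the reactant at its lowest located minimum; the geometries come from B3LYP-D3(BJ)/def2-SVP. This step's barrier reads 17.9 kcal/mol at M06-2X/def2-TZVP and 19.4 kcal/mol at ωB97M-V/def2-TZVP, a move by +1.5 kcal/mol. For that change the class's median is +1.0 kcal/mol over 31 steps computed alike; eight of ten lie between +0.5 kcal/mol and +1.5 kcal/mol; this step lies at the upper edge of that span. The barrier at M06-2X/def2-TZVP with the class's median added came within 0.5 kcal/mol of the barrier at ωB97M-V/def2-TZVP in eight of ten or more of these steps: allow for as much on a next step of the class. For this step too the sum came within the allowance: 18.9 kcal/mol, 0.5 kcal/mol from its barrier at ωB97M-V/def2-TZVP; taken as it is, the barrier at M06-2X/def2-TZVP misses that at ωB97M-V/def2-TZVP by 1.5 kcal/mol; this step is itself among the 31 steps counted.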